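How high is the barrier for this palladium step? Here is the drawing: `[Pd:2]([Cl:5])(<-[C:6]1N(c2c(C)cccc2C)C=CN1c1c(cccc1C)C)[C@H:3](C(OC)=O)[CH2:1]c1c(c(-c2ccsc2)c(-c2ccc(cc2)S(C)(=O)=O)oc1)=O>>[PdH:2]<-1(<-[CH:1](=[CH:3]1C(OC)=O)c1c(=O)c(-c2cscc2)c(oc1)-c1ccc(cc1)S(=O)(=O)C)([Cl:5])<-[C:6]1N(c2c(cccc2C)C)C=CN1c1c(cccc1C)C`

The source of energies and coordinates is OrbMol v2, which is a neural network potential. Before any energy, I read the drawing carefully. An arrow shows a ligand atom that lends electrons to the metal, and arrows from neighbouring carbons stand together for one side-on hold. The step is the loss of a beta hydrogen from a palladium alkyl to the metal. At the start Pd2 holds a dixylyl imidazolylidene carbene and chloride. The alkyl on Pd2 starts at C3, which carries a methyl ester, and C3-C1 leads on to a six-membered ring holding a ring oxygen and a ketone. That ring also bears a thiophene ring and a phenyl ring with a methylsulfonyl group opposite its point of attachment. By the drawing, Pd2-H1 forms, and C1-H1 breaks; C1 joins Pd2 as part of the bound alkene.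

The drawing leaves some things open. Is H1 already in touch with the metal before anything happens? At the start H1 and C1 are held by Pd2 in an agostic contact, which the drawing leaves out. What sits across from what on Pd2? On Pd2, C3 lies opposite C6 at the start and the former H1 opposite Cl5 at the end, and no rearranged form was examined. Which way do the ester and the ring point once the alkene has formed? The bound alkene ends with its two groups on opposite sides of the double bond.

Now the shape, starting with the hydrogen itself. At the outset C1-H1 is 1.22 Å, at the top 1.66 Å, and Pd2-H1 passes from 1.55 Å at the top to 1.54 Å at the finish. Next comes the hold of the metal on the carbons. Pd2-C1 is 2.27 Å at the outset and 2.22 Å at the top. Pd2-C3 is 2.04 Å at the outset, 2.14 Å at the top and 2.26 Å at the finish. Then the link between those carbons. C3-C1 is 1.41 Å at the top, against 1.48 Å at the outset and 1.37 Å at the finish. Last, the two ligands that stay on Pd2 throughout. Pd2-Cl5 stands at 2.37 Å at the top, against 2.32 Å at the outset and 2.41 Å at the finish. Pd2-C6 moves from 2.06 Å through 2.02 Å at the top to 1.98 Å.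

On to the energies. OrbMol v2 imitates ωB97M-V/def2-TZVPD, and a small network taught at this level on like steps corrected the electronic energies. Electronic energies hold no zero-point energy, while a hydrogen moves in this step. Values are gas-phase electronic energy, counted from the first minimum. This step has a barrier of 1.8 kcal/mol. The barrier is that of a single initial conformer. The end lies 1.8 kcal/mol below the start. One barrier of the step, forward or back, is near the error of the method.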